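The structures as drawn are these: `COc1cc([C@@H]2C[C@]2(C[OH:5])C(=O)Nc2ccccc2)cc(OC)c1OC.CC(C)[C:2](=O)[n+:8]1ccc(N2CCCC2)cc1.CC(=O)[O-:9]>>COc1cc([C@@H]2C[C@]2(C[O:5][C:2](=O)C(C)C)C(=O)Nc2ccccc2)cc(OC)c1OC.CC(=O)[OH:9].c1c[n:8]ccc1N1CCCC1`. On the left stands the substrate, a cyclopropane whose quaternary ring carbon bears a hydroxymethyl group and a phenyl amide group, while a neighbouring ring carbon bears a trimethoxyphenyl group. The hydroxyl group of the substrate holds O5 and H5. In the isobutyryl pyrrolidinopyridinium, the carbonyl carbon C2 sits on N8, the positively charged nitrogen of a pyridine ring with a pyrrolidine ring on the carbon opposite N8. The acetate carries its negative charge on O9. Across the arrow O5-C2 forms, H5-O9 forms, C2-N8 breaks and O5-H5 breaks, giving an isobutyrate ester, acetic acid and the neutral pyrrolidinopyridine. What happens here is an acyl transfer from an acyl pyridinium ion to an alcohol, with a carboxylate taking the proton.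

The forecaster had the structures, the bonds that change, the method and the questions, but no number. The forecaster pictured a tight ion pair whose electrostatic stabilisation would partly remain at the saddle point. The forecaster reasoned that the loss of charge should drive the step strongly and that this should limit the barrier. It reasoned that the pyrrolidino donor should stabilise the acylpyridinium and that the branched isopropyl group should press on C2 as it turned tetrahedral. The forecaster argued that the neopentyl-like attachment of the hydroxymethyl group should add further hindrance. The forecaster reasoned that acetate should have taken the proton at the transition state, since an alcohol should be far more acidic than acetic acid once its oxygen bonds to a cationic carbonyl. H5-O9 would then be close to a normal hydroxyl bond. The forecaster judged C2-N8 to be long and weak in the acylpyridinium. It expected a clear stretch of that bond as C2 pyramidalised, since the donor-substituted pyridine should be an excellent leaving group.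

OrbMol v2 (a neural network potential) produced both geometries and energies. The potential approximates ωB97M-V with def2-TZVPD. A small network taught on like steps at the potential's target DFT level corrected the electronic energies. The measure is gas-phase electronic energy, from the minimum on the reactant side; at the start of the path the molecules form one complex. For this step the computation yields a barrier that comes to 12.2 kcal/mol. The blind forecast of 10.0 kcal/mol for the barrier came out 2.2 kcal/mol too low. The step as drawn carries a -24.3 kcal/mol reaction energy from one end of the path to the other, the products lying together as one complex. The start is one located arrangement of the partners, in one conformer, which need not be the lowest.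

The proton comes next. The optimised structures show an O5-H5 separation of 0.99 Å at the path's start and H5-O9 at 1.00 Å at the product end of the path. The transition state has an O5-H5 length of 1.18 Å at the saddle and H5-O9 at 1.23 Å at the transition state. The forecast of 1.10 Å for H5-O9 came out 0.13 Å too short. The bond orders are of Wiberg's kind, taken from GFN2-xTB. The same saddle point carries an O5-H5 bond order of 0.43 at the transition state beside an H5-O9 bond order of 0.41.

At the acyl carbon, the new bond to oxygen appears in the saddle point structure with O5-C2 measuring 1.86 Å at the saddle and an O5-C2 bond order of 0.40. The product has O5-C2 at 1.34 Å at the path's end.

Now the bond to the pyridine nitrogen. In the optimised reactants the calculation places C2-N8 at 1.46 Å in the path's first minimum. The saddle point structure carries a C2-N8 bond order of 0.82 in the transition state, and its geometry has a C2-N8 distance of 1.54 Å at the transition state. The guess of 1.75 Å for C2-N8 ended up 0.21 Å too long. Zero-point energy is not part of the electronic energies, while a hydrogen moves in this step. A hydrogen bond that is not drawn joins the former H5 to N8 at the end. The drawing leaves out a hydrogen bond from a hydrogen on nitrogen of the substrate that stays on its atom to O9, present at the start and at the saddle point. The drawing leaves out a hydrogen bond from a hydrogen on nitrogen that stays on its atom to O5, present at the saddle point and at the end. The path ends with the pyridine off the carbon, and a shallow adduct in between cannot be ruled out at the reference level.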